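`COC(=O)[C:3](C#N)=[N+:8]=[N-:5].CCS(=O)(=O)[C:7]#[N:2]`

The bonds to be made are C3-C7 and N5-N2, and the bonds whose drawn order changes are C3-N8 and C7-N2, all between labelled atoms of this reaction: `COC(=O)[C:3](C#N)=[N+:8]=[N-:5].CCS(=O)(=O)[C:7]#[N:2]>>CCS(=O)(=O)[C:7]1=[N:2][N:5]=[N:8][C@@:3]1(C#N)C(=O)OC`. The step drawn here, read from left to right, is a 1,3-dipolar cycloaddition of a diazo compound to a nitrile.

The left-hand molecule is the diazo compound. Its C3 carries a methyl ester group and a cyano group, and it is double-bonded to N8, which is double-bonded in turn to the terminal N5. As drawn, N8 bears a formal plus charge and N5 a formal minus charge, and the molecule as a whole is neutral. The other molecule is the nitrile. Its C7 is triple-bonded to N2 and singly bonded to the sulfur of an ethylsulfonyl group, a sulfur that also holds two oxygens and the ethyl chain. N2 carries nothing else.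

The C3-C7 bond forms between the diazo carbon and the nitrile carbon, and the N5-N2 bond forms between the two terminal nitrogens. C3-N8 drops to a single bond, and C7-N2 drops to a double bond. N8-N5 is drawn as a double bond on both sides of the arrow. The ester group, the cyano group and the ethylsulfonyl group stay as they are drawn.

New in the product is the ring of C3, C7, N2, N5 and N8. C3 now bears four different groups, the ester, the cyano, N8 and C7, and it is drawn as a stereocentre. C7 keeps the ethylsulfonyl group.

Both barriers are electronic energies in the gas phase, counted from the separated molecules, on geometries from B3LYP-D3(BJ)/def2-SVP. This step's barrier reads 11.6 kcal/mol at B3LYP-D3(BJ)/def2-SVP and 20.1 kcal/mol at ωB97M-V/def2-TZVP, a move by +8.5 kcal/mol. For that change the class's median is +3.5 kcal/mol over 47 steps computed alike; eight of ten lie between +2.8 kcal/mol and +7.6 kcal/mol; this step lies over the upper end of that span. A next step of this class computed alike: its barrier at B3LYP-D3(BJ)/def2-SVP plus the class's median, give or take 4.1 kcal/mol, is what to expect at ωB97M-V/def2-TZVP: it held in eight of ten or more of these steps. On this step itself 11.6 kcal/mol with the median added gives 15.1 kcal/mol, 5.0 kcal/mol from the 20.1 kcal/mol at ωB97M-V/def2-TZVP: outside that allowance; without the median added the miss is 8.5 kcal/mol; this step is itself among the 47 steps counted.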